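`CC[C:7]#[N+:5][CH2-:3].C[C:9](C)=[CH:4]C(F)(F)F>>CC[C:7]1=[N:5][CH2:3][C@@H:4](C(F)(F)F)[C:9]1(C)C`

`CC[C:7]#[N+:5][CH2-:3].C[C:9](C)=[CH:4]C(F)F>>CC[C:7]1=[N:5][CH2:3][C@H:4](C(F)F)[C:9]1(C)C`

As drawn, from left to right, either reaction is a 1,3-dipolar cycloaddition of a nitrile ylide to an alkene.

The single change between the two structures lies on C4: the trifluoromethyl member carries a trifluoromethyl group there, and the difluoromethyl member carries a difluoromethyl group, in which one fluorine is replaced by hydrogen. All else is common to both reactions. One partner is a nitrile ylide: C7 bears an ethyl group and is triply bonded to N5, which carries a positive formal charge, and N5 is joined to the methylene end C3, which carries a negative formal charge. The other partner is an alkene with two methyl groups on C9, while C4 bears one hydrogen and the fluorinated group. Two bonds form, C7-C9 and C3-C4, and no bond breaks. C9-C4 drops to a single bond. The changed group stands directly on C4, a reacting atom that takes up the new C3-C4 bond, and it is next to C9, the reacting atom of the new C7-C9 bond. Each product is a five-membered cyclic imine. Its ring runs through C7, N5, C3, C4 and C9, with a carbon-nitrogen double bond between the ethyl-bearing carbon and the nitrogen. C9 keeps both methyl groups, and C4, now a stereocentre, holds the hydrogen and the fluorinated group.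

The numbers compared are electronic energies in the gas phase; at 1.0 kcal/mol or less a gap counts as too close to call; the geometries come from B3LYP-D3(BJ)/def2-SVP for both levels; the zero of both barriers is the separated molecules. At M06-2X/def2-TZVP, the trifluoromethyl member has a barrier of 3.9 kcal/mol and the difluoromethyl member one of 5.8 kcal/mol, a gap of 1.9 kcal/mol with the trifluoromethyl member as the lower. The trifluoromethyl member's barrier stands at 3.6 kcal/mol and the difluoromethyl member's at 5.5 kcal/mol at ωB97M-V/def2-TZVP; between the two lies a gap of 1.9 kcal/mol, the trifluoromethyl member being the lower. The barriers move by -0.3 kcal/mol for the trifluoromethyl member and by -0.3 kcal/mol for the difluoromethyl member between M06-2X/def2-TZVP and ωB97M-V/def2-TZVP: taken as the difluoromethyl member's barrier less the trifluoromethyl member's, the gap is +1.9 kcal/mol before the change and after, the same to the tenth. Across 177 counted pairs of 187 reactions in this class, barriers move by 0.2 kcal/mol in the median, gaps by 0.2 kcal/mol, each taken without its sign; in eight of ten pairs the gap moves by 0.4 kcal/mol at most; 133 of the pairs have a gap that is called at M06-2X/def2-TZVP: at ωB97M-V/def2-TZVP the order is kept in 129 of these, turned round in none and too close to call in 4; the class's count takes in this pair too. Turning to a further pair of the class, the gap at M06-2X/def2-TZVP stands for the gap at ωB97M-V/def2-TZVP, give or take 0.4 kcal/mol in eight cases of ten; a barrier's own median move, 0.2 kcal/mol, does not exceed a gap's 0.2 kcal/mol; what is counted is what the change of level does to a pair's gap, not the error of either level. This pair's gap moves by 0.0 kcal/mol, within the allowance of 0.4 kcal/mol; the order of the two holds, with the trifluoromethyl member the lower at M06-2X/def2-TZVP as at ωB97M-V/def2-TZVP.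

How often such an estimate holds was counted on some computed cases of the class; for further cases it may hold less often.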